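On seeing `[CH2:9]=[N+:4]=[N-:6].c1coc([C:3]#[CH:5])c1>>c1coc([C:3]2=[CH:5][N:6]=[N:4][CH2:9]2)c1`, the forecaster thought of a ring closing across the triple bond. The step drawn here, read from left to right, is a 1,3-dipolar cycloaddition of a diazo compound to an alkyne. Partner A is `[CH2:9]=[N+:4]=[N-:6]`, which bears N4, N6 and C9, and partner B is `[CH:5]#[C:3]c1ccco1`, which bears C3 and C5.

Reading the drawing, two bonds form: C9-C3 joins the carbon of partner A to the alkyne carbon that bears the furyl ring, and N6-C5 joins the end nitrogen of partner A to the terminal alkyne carbon. Then C9-N4 drops to a single bond, and the triple bond C3-C5 ends as the double bond of the new ring. That ring holds five atoms, C3, C5, N6, N4 and C9, and the furyl ring stays on C3 untouched.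

The forecaster reasoned that the two alkyne ends differ in substitution, so the two new bonds should not grow evenly. It thought the more substituted end at C3 should keep the C9-C3 contact longer and less developed. It expected N6-C5 to be the shorter and more advanced contact, since the terminal carbon should allow a closer approach and the nitrogen should need less room. On the barrier, the forecaster reasoned that an alkyne should react more slowly than an alkene, but partner A should be quite reactive. The furyl group should narrow the frontier gap a little, and the cost of bringing two molecules together should count against the reaction. The forecaster judged the transition state to be central, with bond formation roughly midway along the path.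

Now the calculation, and the question of how many stages the closure takes. The path runs in one stage. The saddle point has a single imaginary frequency of 441i cm-1. What moves across that saddle? Of the stretching of the two forming bonds in the imaginary mode, C9-C3 makes up 64%; of the stretching of the two forming bonds in the imaginary mode, N6-C5 makes up 36%.

Take the carbon-carbon contact next. The optimised saddle point has C9-C3 at 2.26 Å at the transition state, and the product has C9-C3 at 1.50 Å at the product end of the path. The blind forecast of 2.30 Å for C9-C3 at the transition state is 0.04 Å longer than the calculated value and counts as a hit.

At the nitrogen end of the new ring the calculation shows N6-C5 at 2.33 Å, and the product has N6-C5 at 1.42 Å at the product end of the path. The blind forecast of 2.20 Å for N6-C5 at the transition state is 0.13 Å shorter than the calculated value and counts as a hit.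

How far have the bonds come at this point? For that, the charges are IAO charges and the bond orders are of Wiberg's kind, in the IAO basis, at B3LYP-D3(BJ)/def2-SVP. The bond order of C9-C3 at the transition state, 0.29, and that of N6-C5, 0.26, are about the same. On the bonds already present in the partners, the same structure has a bond order of 1.34 for C9-N4 at the transition state, a bond order of 2.48 for C3-C5 and a bond order of 2.30 for N4-N6. The calculation assigns a synchronicity of 0.87 at the transition state. C9-C3 has covered 29% of the way to its product bond order at the transition state, and N6-C5 has covered 22% of the way to its product bond order. Going by the lengths and these percentages, the blind forecast that N6-C5 would be shorter and more advanced than C9-C3 does not hold. On average the two forming bonds stand at 25% of their change in bond order. The blind forecast that the transition state would be central does not hold: the saddle point is early.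

Charge also moves between the two molecules on the way up. Partner A has given up 0.12 e of charge at the transition state, and partner B has taken up 0.12 e of charge at the transition state.

Next come the energies. For these, the setting, unless another is named: free energy (low modes after Grimme, 1 M), ωB97M-V/def2-TZVP//B3LYP-D3(BJ)/def2-SVP, the gas phase, with a barrier measured from the separated molecules. The step as a whole comes out with a reaction energy of -43.4 kcal/mol between the separate, relaxed molecules of the two sides, in free energy (low modes after Grimme, 1 M) at ωB97M-V/def2-TZVP//B3LYP-D3(BJ)/def2-SVP in the gas phase. The climb can be split into bending the two partners and letting them interact. The 15.4 kcal/mol of electronic energy to distort partner A, the 9.7 kcal/mol of electronic energy to distort partner B and the electronic interaction energy of -14.3 kcal/mol between them add up to the barrier of 10.8 kcal/mol in electronic energy above the separated molecules at B3LYP-D3(BJ)/def2-SVP in the gas phase. Counted as free energy, the climb comes to a barrier of 25.3 kcal/mol above the separated molecules, in free energy (low modes after Grimme, 1 M) at ωB97M-V/def2-TZVP//B3LYP-D3(BJ)/def2-SVP in the gas phase. The blind forecast of 22.0 kcal/mol for the barrier in free energy (low modes after Grimme, 1 M) above the separated molecules at ωB97M-V/def2-TZVP//B3LYP-D3(BJ)/def2-SVP in the gas phase lies 3.3 kcal/mol under the calculated value.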